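`Cl[C:6]1=[CH:4][CH2:1][C:8](=[O:9])[CH2:2]1>>[O+:9]#[C-:8].Cl[C:6]([CH:4]=[CH2:1])=[CH2:2]`

`Brc1ccc([C:6]2=[CH:4][CH2:1][C:8](=[O:9])[CH2:2]2)cc1>>[O+:9]#[C-:8].Brc1ccc([C:6]([CH:4]=[CH2:1])=[CH2:2])cc1`

The two reactions drawn here belong to one class: read from left to right, each is a cheletropic loss of carbon monoxide from a cyclic ketone to a diene.

What stays the same in both: the ring and everything that happens to it. Each reactant is a five-membered cyclic ketone, with ring order C1, C8, C2, C6, C4. C8 is the carbonyl carbon and carries O9. C1 and C2 are the methylene carbons on either side of it, and C4 and C6 share the ring double bond. In both the chloro member and the 4-bromophenyl member, C1-C8 and C2-C8 break, and no bond forms between atoms that were unbonded. C8 and O9 leave as carbon monoxide, with C8-O9 drawn double in the ketone and triple in the product. The four carbons left behind open into a chain, C1, C4, C6, C2. C1-C4 rises to a double bond, C6-C2 rises to a double bond, and C4-C6 drops to a single bond.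

The one change is the group on C6: a chlorine atom in the chloro member, a benzene ring bearing bromine opposite its point of attachment in the 4-bromophenyl member. C6 has neither of the breaking bonds. It stands next to C2, which has one of them, and the group stays on C6, an inner carbon of the product diene.

The numbers compared are electronic energies in the gas phase; at 1.0 kcal/mol or less a gap counts as too close to call; no structure is optimised anew for either level: the geometries are those of B3LYP-D3(BJ)/def2-SVP; a barrier means, for both members, the height above the reactant at its lowest located minimum.

The chloro member's barrier stands at 54.3 kcal/mol and the 4-bromophenyl member's at 55.5 kcal/mol at B3LYP/def2-SVP; between the two lies a gap of 1.2 kcal/mol, the chloro member being the lower.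

At B3LYP-D3(BJ)/def2-SVP the barrier is 53.4 kcal/mol for the chloro member and 54.4 kcal/mol for the 4-bromophenyl member: 1.0 kcal/mol apart, and so too close to call.

Set against B3LYP/def2-SVP, B3LYP-D3(BJ)/def2-SVP moves the chloro member's barrier by -0.9 kcal/mol and the 4-bromophenyl member's by -1.1 kcal/mol; taken as the 4-bromophenyl member's barrier less the chloro member's, the gap is +1.2 kcal/mol at B3LYP/def2-SVP and +1.0 kcal/mol at B3LYP-D3(BJ)/def2-SVP, a move of 0.2 kcal/mol.

Across 320 counted pairs of 264 reactions in this class, by size, the median move is 1.0 kcal/mol for a barrier and 0.3 kcal/mol for a gap, and eight gaps of ten move by 0.6 kcal/mol or less; where the gap is called at B3LYP/def2-SVP, in 129 pairs, the order holds at B3LYP-D3(BJ)/def2-SVP in 110, turns in none and is too close to call in 19; the count takes in this pair too.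

Should a further pair of this class come up, the gap at B3LYP-D3(BJ)/def2-SVP is estimated as the gap at B3LYP/def2-SVP, plus or minus 0.6 kcal/mol in eight cases of ten; a barrier by itself moves by 1.0 kcal/mol in the median, at least twice as far as a gap (0.3 kcal/mol); these numbers leave aside how near either level comes to the truth.

This pair's own move of the gap, 0.2 kcal/mol, lies within the 0.6 kcal/mol that covers eight cases of ten; and the order that is called at B3LYP/def2-SVP cannot be called at B3LYP-D3(BJ)/def2-SVP.

How often such an estimate holds was counted on some computed cases of the class; for further cases it may hold less often.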